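Which bonds change, and between which labelled atoms, in the step `O=[C:2]=[CH:5]Br.O=[C:9]=[CH:3]C(F)(F)F>>O=[C:2]1[C@@H:5](Br)[C:9](=O)[C@H:3]1C(F)(F)F`, and how high is its barrier?

A bromine atom and a hydrogen sit on C5 of `O=[C:2]=[CH:5]Br`, and the neighbouring C2 carries only its oxygen and its double bond to C5. A trifluoromethyl group and a hydrogen sit on C3 of `O=[C:9]=[CH:3]C(F)(F)F`, and the neighbouring C9 likewise carries only its oxygen and its double bond to C3. The step drawn here, read from left to right, is a [2+2] cycloaddition of two ketenes to a cyclobutane-1,3-dione.

Each molecule is a row of three atoms, an oxygen, a carbon and a carbon, joined by two double bonds. C2 and C9 are the central carbons of these rows: each is bonded to two atoms and holds two double bonds. C5 and C3 are the end carbons: each is bonded to three atoms. Two bonds form between the molecules. C5-C9 forms, joining the bromine-bearing carbon of one ketene to the carbonyl carbon of the other. C2-C3 forms, joining the carbonyl carbon of the bromine-bearing ketene to the carbon that holds the trifluoromethyl group. C5 and C3 stay unbonded to each other, and so do C2 and C9. In the same step, C5-C2 drops to a single bond, and C3-C9 drops to a single bond. The carbon-oxygen double bonds at C2 and C9 stand on both sides of the arrow as drawn. No hydrogen moves and no atom leaves, so the product holds every atom of both ketenes.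

New in the product is a ring of four carbons in the sequence C2, C5, C9, C3, with its two carbonyl groups on opposite corners. C5 now bears four neighbours, as does C3, and the product is drawn with a defined configuration at each.

Both barriers count from the separated molecules, at B3LYP-D3(BJ)/def2-SVP, with geometries and harmonic frequencies of that level, as ideal gases at 298.15 K and 1 atm each; in this class two molecules meet at the saddle point. Added here are the changes in zero-point energy and thermal enthalpy and the entropy term, which is minus the temperature times the change in entropy. A correction of +13.3 kcal/mol leads from 12.8 kcal/mol in electronic energy to 26.1 kcal/mol in free energy. Two molecules become one unit at the saddle point, so free motion turns into vibration: the entropy term alone comes to +12.7 kcal/mol. Over 99 counted reactions of the class: a median of +13.8 kcal/mol, +12.9 kcal/mol to +14.7 kcal/mol for four in five; here it lies inside that range. A margin of 0.9 kcal/mol around the electronic barrier plus 13.8 kcal/mol took in at least four in five of these reactions: keep it for a further reaction. Here: 12.8 kcal/mol plus 13.8 kcal/mol makes 26.6 kcal/mol, against 26.1 kcal/mol computed: 0.5 kcal/mol apart, inside the margin.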